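A methyl group and a pyridyl group, joined through the carbon opposite its nitrogen, sit on neighbouring carbons of the ring in `CC1=CCCC=C1c1ccncc1`, a ring of six carbons with two double bonds. The reaction as drawn is `C[C:11]1=[CH:3][CH2:5][CH2:4][CH:13]=[C:1]1c1ccncc1.[CH:2]#[CH:6]>>C[c:11]1[cH:3][cH:5][cH:4][cH:13][c:1]1-c1ccncc1.[CH2:2]=[CH2:6]`. The step drawn here, read from left to right, is a transfer of two hydrogens from a cyclohexadiene to an alkyne, drawn as one step.

The carbon with the methyl group is C11, and the carbon with the pyridyl group is C1. C11 is double-bonded to C3, C1 is double-bonded to C13, and the single bond C1-C11 joins these two double bonds. The other two ring atoms, C5 and C4, are methylene carbons joined by a single bond: C5 holds H5 and one further hydrogen, and C4 holds H4 and one further hydrogen. Their ring neighbours, C3 and C13, bear one hydrogen each. The second molecule on the left, `[CH:2]#[CH:6]`, is ethyne, with a triple bond between C2 and C6 and one hydrogen on each carbon.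

On the product side, H5 passes from C5 to C2, and H4 passes from C4 to C6. The bonds H5-C5 and C4-H4 break, while H5-C2 and H4-C6 are new. The ethyne ends up as ethene, `[CH2:2]=[CH2:6]`, with a double bond between C2 and C6 and two hydrogens on each of these carbons. The other product, `C[c:11]1[cH:3][cH:5][cH:4][cH:13][c:1]1-c1ccncc1`, has a benzene ring in place of the diene ring, and C5 and C4 bear one hydrogen each. C5-C4, a single bond on the left, gains double-bond character in that benzene ring, and C5-C3, C4-C13 and C1-C11 do the same. C13-C1 and C11-C3, drawn double on the left, are plain benzene ring bonds on the right.

A reaction energy is the difference between the separate, relaxed molecules of the two sides; the comparison is of electronic energies in the gas phase; one set of geometries, optimised at B3LYP-D3(BJ)/def2-SVP, serves both levels. For this step the calculation gives a reaction energy of -54.9 kcal/mol at B3LYP-D3(BJ)/def2-SVP and of -53.8 kcal/mol at B3LYP-D3(BJ)/def2-TZVP; the shift is +1.1 kcal/mol. In this class, with 46 steps counted, the median shift is +0.9 kcal/mol and eight of ten fall between +0.6 kcal/mol and +1.4 kcal/mol; this step is among those counted and lies inside that span. With a further step of this class in hand, add 0.9 kcal/mol to its reaction energy at B3LYP-D3(BJ)/def2-SVP to estimate the one at B3LYP-D3(BJ)/def2-TZVP, usually to within 0.5 kcal/mol (how far that span reaches from its median); the margin tells how well the one level can stand in for the other in this class, not how accurate either is; in this class the margin exceeds half of the median shift (0.5 kcal/mol against 0.9 kcal/mol): eight of ten counted steps shift the same way, by anything from +0.6 kcal/mol to +1.4 kcal/mol, so the rule gives the direction rather than the size. Worked on this step, -54.9 kcal/mol plus 0.9 kcal/mol makes -54.0 kcal/mol, against -53.8 kcal/mol at B3LYP-D3(BJ)/def2-TZVP, a gap of 0.2 kcal/mol, inside the margin; the rule aside, 1.1 kcal/mol separates the value at B3LYP-D3(BJ)/def2-SVP from the value at B3LYP-D3(BJ)/def2-TZVP.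

How often such an estimate holds was counted on some computed cases of the class; for further cases it may hold less often.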